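The bonds that have to be made in `COC(=O)[C:7](S(C)(=O)=O)=[N+:5]=[N-:2].N#CC[C:9]#[CH:4]>>COC(=O)[C@@:7]1(S(C)(=O)=O)[N:5]=[N:2][CH:4]=[C:9]1CC#N` are C7-C9 and N2-C4, and the bonds that give up order as drawn are C7-N5, which drops to a single bond, and C9-C4, which drops to a double bond. The step drawn here, read from left to right, is a 1,3-dipolar cycloaddition of a diazo compound to an alkyne.

On the left stands the diazo compound. C7 is doubly bonded to N5, and N5 is doubly bonded to N2; as drawn, N5 bears a formal positive charge and N2 a formal negative one. C7 also carries two substituents: a methyl ester group, attached through its carbonyl carbon, and a methylsulfonyl group, attached through sulfur. C7 bears no hydrogen. Beside it stands the alkyne, which is terminal. C4 bears one hydrogen and is triply bonded to C9, and C9 bears a methylene group that carries a cyano group.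

The new bonds pair the ends of the two reacting units. C7, the carbon of the diazo compound, joins C9, the substituted alkyne carbon. N2, the terminal nitrogen, joins C4, the alkyne carbon with the hydrogen. N5 takes part in neither new bond. The product closes C7, N5, N2, C4 and C9 into a five-membered ring. Going round it, C7 is singly bonded to N5, N5-N2 is drawn as a double bond, just as it is drawn in the diazo compound, N2 is singly bonded to C4, C4 is doubly bonded to C9, and C9 is singly bonded to C7. The formal charges of the diazo unit are gone from the drawing.

Each substituent stays where it was. C7 now has four single bonds, to the ester group, the methylsulfonyl group, N5 and C9, and it is drawn as a stereocentre. C9 keeps the methylene group with its cyano group, and C4 keeps its hydrogen. At the saddle point the reacting atoms form a ring of five atoms, and the carbonyl group of the ester is turned s-trans to the reacting C7-N5 double bond.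

How far a bond has come means the share that it has made of its change in Wiberg bond order between the path's two ends; energies are electronic, at B3LYP-D3(BJ)/def2-SVP, in the gas phase, counted from the complex of the two partners. The barrier comes to 24.0 kcal/mol, the reaction energy to -39.7 kcal/mol. At the saddle point C7-C9 measures 2.28 Å (bond order 0.29) and N2-C4 measures 2.13 Å (bond order 0.34). On the mean the two forming bonds have come 30% of their way at the saddle point; the 233 steps of its class computed alike show a median of 27%, eight of ten between 23% and 30%: this step lies at the upper edge of that span. Halved at the median of their reaction energies, -44.0 kcal/mol, these steps show a median of 25% at the saddle points of the more downhill half and of 28% in the other half: in this class the bonds have come less far at the saddle points of the more downhill steps; this step is of the less downhill half. Beside two other classes computed alike, from the most downhill on, each with its median reaction energy and the median of how far the bonds have come at its saddle points: this step's class, 233 steps: -44.0 kcal/mol, 27%; a [3,3]-sigmatropic rearrangement of an allylic imidate to an amide (the Overman type), 90 steps: -19.1 kcal/mol, 45%; a [2+2] cycloreversion of a beta-lactam to an alkene and an isocyanate, 34 steps: +13.8 kcal/mol, 66%.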